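You start from the drawing and from the groups it puts on the reacting atoms: `C[C:7]1(O)O[C:3]1(O)[CH3:9].C[CH:2]=[O:8]>>C[CH:2]([OH:8])[C:7](C)(O)O[C:3](O)=[CH2:9]`. A class here gathers steps in which the same bonds change; in this step a carbon-carbon bond forms, a hydrogen-oxygen bond forms, a carbon-carbon bond breaks, a carbon-hydrogen bond breaks, a carbon-carbon single bond becomes a double bond and a carbon-oxygen double bond becomes a single bond; its fellow members are steps that start from two molecules, from a public data set, recomputed here. The class takes in which changing bonds share an atom and leaves out all else in a structure; in size the members go up to 10 non-hydrogen atoms.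

What do you have on the left? One molecule, `C[C:7]1(O)O[C:3]1([CH3:9])O`, is a three-membered ring of two carbons and one oxygen, and the other, `C[CH:2]=[O:8]`, is acetaldehyde. Look at C7 in the ring: it bears a methyl group and a hydroxyl group. Its ring neighbour C3 also bears a hydroxyl group and a methyl group, and the carbon of that methyl group is C9, with H9 among its three hydrogens. Neither ring carbon carries a hydrogen. And the aldehyde? Its carbon, C2, bears a methyl group and one hydrogen, and a double bond joins it to O8.

Which bonds change? C7-C3 breaks, and the ring opens there. C7-C2 forms. C9-H9 breaks, and O8-H9 forms. C3-C9 rises to a double bond, and C2-O8 drops to a single bond. How are these atoms linked at the saddle point? The reacting atoms form a ring of six atoms: C7, C2, O8, H9, C9 and C3.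

What stands on the right? The product, `[CH2:9]=[C:3](O)O[C:7](C)(O)[CH:2](C)[OH:8]`, is an open chain in which one oxygen bridges C3 and C7. C3 now bears a hydroxyl group and a methylene end, C9. C7 bears a methyl group, a hydroxyl group and C2, and C2 bears a methyl group, one hydrogen and the new hydroxyl group of O8 and the former H9.

Gas phase, electronic energies, barriers from the separated molecules; the geometries come from B3LYP-D3(BJ)/def2-SVP. 54.4 kcal/mol at M06-2X/def2-TZVP, 53.9 kcal/mol at ωB97M-V/def2-TZVP: this step's barrier moves by -0.5 kcal/mol between the two. In its class, 48 steps computed alike, the same change comes to +1.4 kcal/mol in the median and to between +0.3 kcal/mol and +2.6 kcal/mol in eight of ten: this step lies under the lower end of that span. For a next step of this class computed alike, add the class's median to its barrier at M06-2X/def2-TZVP and allow 1.2 kcal/mol either way for the barrier at ωB97M-V/def2-TZVP: in the class itself that held for eight of ten or more of the steps. If nothing is added, this step's barrier at M06-2X/def2-TZVP is 0.5 kcal/mol off the one at ωB97M-V/def2-TZVP; the class's median added gives a sum of 55.8 kcal/mol, 1.9 kcal/mol away: outside the allowance; on this step the median added makes the miss larger, not smaller. This step is itself among the 48 steps counted.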